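`C=[C:9]([CH:6]=O)/[C:7](O)=[CH:3]\C`

C6-C3 has to form and C9-C6 has to break. That is the core of it. I start from `C=[C:9]([CH:6]=O)/[C:7](O)=[CH:3]\C` and I want `C=[C:9]=[C:7](O)[C@H:3](C)[CH:6]=O`. The formyl carbon C6 leaves C9 and lands on C3. C7 lies between these two carbons, so the formyl group shifts across one atom. C7-C3 is drawn double in the reactant and it drops to a single bond. C7-C9 is drawn single and it rises to a double bond. C9 already holds a double bond to the terminal methylene carbon, so the product carries two double bonds at C9. C3 ends with four different neighbours and becomes a stereocentre.

Now the saddle point. The reacting atoms are C6, C3, C7 and C9. At the saddle point they form a ring of four atoms.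

I need an energy, and I need to know what kind. The convention comes as a sentence of its own: unless something else is named, an energy here is an electronic energy at B3LYP-D3(BJ)/def2-SVP in the gas phase, and a barrier is counted from the minimum at the reactant end of the path.

How high is the climb for this shift of the formyl group? For the geometry's own level I take down a barrier of 68.2 kcal/mol in electronic energy above the minimum at the reactant end of the path at B3LYP-D3(BJ)/def2-SVP in the gas phase. And where does the product end sit? The computed answer is a reaction energy in electronic energy between the minima at the two ends of the path at B3LYP-D3(BJ)/def2-SVP in the gas phase that comes to 20.2 kcal/mol.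

What does the dispersion term do here? I strike it out and keep the structures, and I get a barrier of 67.6 kcal/mol in electronic energy above the minimum at the reactant end of the path at B3LYP/def2-SVP//B3LYP-D3(BJ)/def2-SVP in the gas phase. Put as a shift, at B3LYP-D3(BJ)/def2-SVP, in electronic energy, the D3(BJ) dispersion term moves the barrier, counted from the minimum at the reactant end of the path, by 0.6 kcal/mol, which counts as about the same. The product side then shows a reaction energy in electronic energy between the minima at the two ends of the path at B3LYP/def2-SVP//B3LYP-D3(BJ)/def2-SVP in the gas phase that comes to 19.4 kcal/mol.

Next name in the row. Single points there yield a barrier of 65.3 kcal/mol in electronic energy above the minimum at the reactant end of the path at M06-2X/def2-TZVP//B3LYP-D3(BJ)/def2-SVP in the gas phase. Against the starting level, going from B3LYP-D3(BJ)/def2-SVP to M06-2X/def2-TZVP//B3LYP-D3(BJ)/def2-SVP, in electronic energy in the gas phase, lowers the barrier, counted from the minimum at the reactant end of the path, by 2.9 kcal/mol. For the two ends of the path I note a reaction energy in electronic energy between the minima at the two ends of the path at M06-2X/def2-TZVP//B3LYP-D3(BJ)/def2-SVP in the gas phase that comes to 16.6 kcal/mol.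

One level remains. What does it say for the same saddle point? I write down a barrier of 65.8 kcal/mol in electronic energy above the minimum at the reactant end of the path at ωB97M-V/def2-TZVP//B3LYP-D3(BJ)/def2-SVP in the gas phase. With it comes a reaction energy in electronic energy between the minima at the two ends of the path at ωB97M-V/def2-TZVP//B3LYP-D3(BJ)/def2-SVP in the gas phase that comes to 16.6 kcal/mol. As for the shift, going from B3LYP-D3(BJ)/def2-SVP to ωB97M-V/def2-TZVP//B3LYP-D3(BJ)/def2-SVP, in electronic energy in the gas phase, lowers the barrier, counted from the minimum at the reactant end of the path, by 2.4 kcal/mol.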